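The bonds we have to make in `c1ccc([C:3]#[N+:8][CH2-:7])cc1.c1ccc([C:6]#[CH:9])nc1>>c1ccc([C:3]2=[N:8][CH2:7][C:6](c3ccccn3)=[CH:9]2)cc1` are C3-C9 and C7-C6, and none has to break outright. Let us read the two partners. On the left, C3 carries a phenyl ring and a triple bond to a positive nitrogen, N8, and N8 is joined to C7, a methylene end with a formal negative charge. On the right, C6 carries a pyridine ring and C9 is the terminal carbon of the triple bond C9-C6. In the product, C3, N8, C7, C6 and C9 make a five-membered ring with no formal charges left. C9-C6 is drawn double there, and the triple bond to nitrogen is drawn double as well.

The step drawn here, read from left to right, is a 1,3-dipolar cycloaddition of a nitrile ylide to an alkyne.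

We locate the saddle point and the minima on both sides at B3LYP-D3(BJ)/def2-SVP, and every other level on the board is a single point on those geometries. So what stands open is this: how high is the saddle point at the level of the geometry, and what does each other level do to that height? How much energy separates the two sides at each level?

Before any number goes up, one convention: unless something else is named, an energy here is an electronic energy at B3LYP-D3(BJ)/def2-SVP in the gas phase, and a barrier is counted from the separated molecules.

We take the shifts one functional after another, and within a functional one basis set after another. We open with this: with B3LYP-D3(BJ)/def2-SVP as the reference, B3LYP/6-31G(d)//B3LYP-D3(BJ)/def2-SVP gives a barrier, counted from the separated molecules, that is 5.3 kcal/mol higher, in electronic energy in the gas phase. Next in line, with B3LYP-D3(BJ)/def2-SVP as the reference, B3LYP/def2-SVP//B3LYP-D3(BJ)/def2-SVP gives a barrier, counted from the separated molecules, that is 6.3 kcal/mol higher, in electronic energy in the gas phase. The third entry on the board keeps the reference as its geometry too, and with B3LYP-D3(BJ)/def2-SVP as the reference, B3LYP-D3(BJ)/def2-TZVP//B3LYP-D3(BJ)/def2-SVP gives a barrier, counted from the separated molecules, that is 1.9 kcal/mol higher, in electronic energy in the gas phase. Now we turn to another functional, and with B3LYP-D3(BJ)/def2-SVP as the reference, M06-2X/6-311+G(d,p)//B3LYP-D3(BJ)/def2-SVP gives a barrier, counted from the separated molecules, that is 3.5 kcal/mol higher, in electronic energy in the gas phase. One further functional closes the row, and with B3LYP-D3(BJ)/def2-SVP as the reference, ωB97M-V/def2-TZVP//B3LYP-D3(BJ)/def2-SVP gives a barrier, counted from the separated molecules, that is 4.0 kcal/mol higher, in electronic energy in the gas phase.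

For the heights themselves, in the same order, with the saddle point and the minima on both sides kept as optimised at B3LYP-D3(BJ)/def2-SVP, the barrier in electronic energy above the separated molecules in the gas phase comes to 2.1 kcal/mol at B3LYP-D3(BJ)/def2-SVP, 7.4 kcal/mol at B3LYP/6-31G(d), 8.4 kcal/mol at B3LYP/def2-SVP, 4.0 kcal/mol at B3LYP-D3(BJ)/def2-TZVP, 5.6 kcal/mol at M06-2X/6-311+G(d,p) and 6.1 kcal/mol at ωB97M-V/def2-TZVP.

Now we leave the saddle point and look only at the two ends of the step. The geometry's own level gives a -98.2 kcal/mol reaction energy at B3LYP-D3(BJ)/def2-SVP in the gas phase, in electronic energy, between the separate, relaxed molecules of the two sides. Beside it we write a -94.1 kcal/mol reaction energy at B3LYP/6-31G(d)//B3LYP-D3(BJ)/def2-SVP in the gas phase, in electronic energy, between the separate, relaxed molecules of the two sides. The next entry on the board is a -91.1 kcal/mol reaction energy at B3LYP/def2-SVP//B3LYP-D3(BJ)/def2-SVP in the gas phase, in electronic energy, between the separate, relaxed molecules of the two sides. Then comes a -91.8 kcal/mol reaction energy at B3LYP-D3(BJ)/def2-TZVP//B3LYP-D3(BJ)/def2-SVP in the gas phase, in electronic energy, between the separate, relaxed molecules of the two sides. The calculation continues with a -97.2 kcal/mol reaction energy at M06-2X/6-311+G(d,p)//B3LYP-D3(BJ)/def2-SVP in the gas phase, in electronic energy, between the separate, relaxed molecules of the two sides. Our row ends with a -100.2 kcal/mol reaction energy at ωB97M-V/def2-TZVP//B3LYP-D3(BJ)/def2-SVP in the gas phase, in electronic energy, between the separate, relaxed molecules of the two sides.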